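Which bonds have to be made and broken in `N(C(=O)C)(C[CH:5]=[CH2:2])c1[c:4]c(OC2CCCC2)c(cc1N)C(OC)=O>>c1(c2[c:4]([C@@H:5]([CH2:2])CN2C(C)=O)c(c(c1)C(=O)OC)OC1CCCC1)N`? One bond forms, C5-C4, and none breaks. C2-C5 becomes single. C4 is the ring carbon that carries neither substituent nor hydrogen; it lies between the carbon bearing the nitrogen and the carbon bearing the cyclopentyloxy group. The nitrogen carries an acetyl group and the allyl chain, in which C5 is the inner alkene carbon and C2 the terminal methylene. Elsewhere on the ring stand an amino group and the methyl ester. In the product C5 is bonded to C4, and C2 is a methylene carbon attached to C5, outside the new ring, holding the unpaired electron.

The step is a closure of a five-membered ring by an aryl radical on an allyl group.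

What has to be known before any energy is the geometry. The alkene carbons stand with C2-C5 measuring 1.32 Å at the reactant end of the path. How close does C5 come to C4 at the saddle, and has the alkene bond stretched there? The calculation places C5-C4 at 2.34 Å in the transition state, beside C2-C5 measuring 1.34 Å at the saddle point. And the finished bonds? They show C5-C4 measuring 1.52 Å in the path's last minimum and C2-C5 at 1.49 Å at the product end.

A distance gives no height, so the energies come next. A neural network potential named OrbMol v2 provided both geometries and energies. Throughout, the scale is gas-phase electronic energy, from the starting minimum. How high is the climb to the saddle point? The calculation gives a barrier of 5.2 kcal/mol. And how do the two sides of the step compare? The step comes with a reaction energy of -35.5 kcal/mol from one end of the path to the other. The path was followed from one initial conformer. The potential was trained to match ωB97M-V/def2-TZVPD.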